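`[CH2:3]=[N+:6]=[N-:5].C[Si](C)(C)[C:7]#[CH:2]>>C[Si](C)(C)[C:7]1=[CH:2][N:5]=[N:6][CH2:3]1`

`[CH2:3]=[N+:6]=[N-:5].CC(C)[C:7]#[CH:2]>>CC(C)[C:7]1=[CH:2][N:5]=[N:6][CH2:3]1`

The two reactions drawn here belong to one class: read from left to right, each is a 1,3-dipolar cycloaddition of a diazo compound to an alkyne.

The trimethylsilyl member and the isopropyl member start from the same diazo partner, diazomethane, with C3 as its methylene end, N6 in the middle and N5 at the terminal position. In both, the other partner is a terminal alkyne, with C7 triple-bonded to C2 and a hydrogen on C2. The same two new bonds form in each: C3-C7 and N5-C2. C3-N6 drops to a single bond, and C7-C2 goes from the triple bond of the alkyne to a ring double bond; no bond breaks outright. The one change is the group on C7: the trimethylsilyl member has a silicon with three methyl groups there, and the isopropyl member has a carbon with two methyl groups and a hydrogen. That group sits directly on an atom that takes a new bond. Each product is a five-membered ring of C3, C7, C2, N5 and N6, with a double bond between N5 and N6 and the group on C7.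

The level B3LYP-D3(BJ)/def2-SVP and the gas phase hold for every barrier here; gaps of 1.0 kcal/mol or less are left uncalled; the two barriers have one kind of zero: the separated molecules; each structure is optimised at B3LYP-D3(BJ)/def2-SVP, and the harmonic frequencies are computed on it at the same level; for the free energies every molecule counts as an ideal gas at 1 atm and 298.15 K; the free energy, unlike the electronic energy, counts that two separate molecules give up free motion to reach one saddle point.

In electronic energy the barrier is 12.7 kcal/mol for the trimethylsilyl member and 14.9 kcal/mol for the isopropyl member; the gap is 2.2 kcal/mol, and the lower barrier is the trimethylsilyl member's.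

In free energy the calculation gives 24.2 kcal/mol for the trimethylsilyl member and 27.5 kcal/mol for the isopropyl member; between the two lies a gap of 3.3 kcal/mol, the trimethylsilyl member being the lower.

The barriers move by +11.5 kcal/mol for the trimethylsilyl member and by +12.6 kcal/mol for the isopropyl member between electronic energy and free energy; with its sign, as the isopropyl member's barrier less the trimethylsilyl member's, the gap reads +2.2 kcal/mol and then +3.3 kcal/mol: a move of 1.1 kcal/mol.

Among 327 counted pairs that 313 reactions of the class form, by size, the median move is 12.8 kcal/mol for a barrier and 0.6 kcal/mol for a gap, and eight gaps of ten move by 1.1 kcal/mol or less; where the gap is called in electronic energy, in 226 pairs, the order holds in free energy in 196, turns in none and is too close to call in 30; this pair is one of those counted.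

When a further pair of the class is taken up, carry the gap over from electronic energy to free energy unchanged and allow 1.1 kcal/mol, which covers eight cases of ten; the barriers themselves move at least twice as far: 12.8 kcal/mol in the median against 0.6 kcal/mol; the 1.1 kcal/mol comes from the spread of the gaps' moves and holds nothing of the error of the harmonic treatment.

For this pair the gap's move is 1.1 kcal/mol: within the 1.1 kcal/mol of eight in ten; and the order stands: the lower barrier is the trimethylsilyl member's in electronic energy and in free energy.

How often such an estimate holds was counted on some computed cases of the class; for further cases it may hold less often.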